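The reactant `CC(C)(C)O[C:7]1=[CH:9][CH2:8][S:1](=O)(=O)[CH2:3]1` is a five-membered ring. S1 carries two oxygens and is bonded to the methylene carbons C3 and C8. C7 carries a tert-butoxy group through its oxygen and has a double bond to C9. So C3 stands between S1 and the carbon with that group, while C8 stands between S1 and C9, which bears one hydrogen.

Which bonds must change to reach the products? Sulfur leaves with its two oxygens as `O=[S:1]=O`, and the four ring carbons remain as `[CH2:8]=[CH:9][C:7](=[CH2:3])OC(C)(C)C`. C8-S1 and C3-S1 break. C8-C9 rises to a double bond, C7-C3 rises to a double bond, and C9-C7 drops to a single bond.

What might one look for from the structures alone? The forecaster expected both carbon-sulfur bonds to break through a single transition state, with no intermediate on the way. It reasoned that the sulfur dioxide should simply slide away as the ring opens. The tert-butoxy group was thought to break the symmetry. The forecaster argued that the oxygen lone pair should push electron density into the ring double bond and should help double-bond character grow between C7 and C3. It concluded that C3-S1 should stretch ahead of C8-S1 in a transition state that would be asynchronous but concerted. The forecaster thought the new diene and the released small molecule should supply the driving force. It expected the help from the oxygen to lower the barrier somewhat. It reasoned that bond breaking should dominate at the saddle point, and it expected a central transition state.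

From what are the energies counted, and what do the bond figures mean? Barriers are counted from the minimum at the reactant end of the path; unless something else is named they are given in electronic energy, in the gas phase, at B3LYP-D3(BJ)/def2-SVP. As for the bonds, by bond order is meant the Wiberg bond order in the IAO basis, by charge the IAO charge.

Where do the atoms stand low on the climb? The bonds to look at are those from S1 to its two carbons. At 2% of the stretch of the path in which the bonds change the electronic energy at B3LYP-D3(BJ)/def2-SVP in the gas phase is 6.6 kcal/mol above the minimum at the reactant end of the path, with C8-S1 at 1.90 Å (bond order 0.70), C3-S1 at 1.85 Å (0.72).

Where on the path does the saddle point come? The transition state comes at 45% of the stretch of the path in which the bonds change. On its position, the blind forecast that the transition state would be central holds: judged by how far the bond changes have come, the transition state is central.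

How high is that saddle point? The climb comes out as a barrier of 18.5 kcal/mol in electronic energy above the minimum at the reactant end of the path at B3LYP-D3(BJ)/def2-SVP in the gas phase, beside a barrier of 32.1 kcal/mol in electronic energy above the minimum at the reactant end of the path at ωB97M-V/def2-TZVP//B3LYP-D3(BJ)/def2-SVP in the gas phase. The blind forecast of 32.0 kcal/mol for the barrier in electronic energy above the minimum at the reactant end of the path at B3LYP-D3(BJ)/def2-SVP in the gas phase lies 13.5 kcal/mol over the calculated value.

What does the molecule look like just past the saddle point? The two bonds to S1 are again the ones to read. At 50% of the stretch of the path in which the bonds change the electronic energy at B3LYP-D3(BJ)/def2-SVP in the gas phase is 18.2 kcal/mol above the minimum at the reactant end of the path, with C8-S1 at 2.46 Å (bond order 0.26), C3-S1 at 2.09 Å (0.49).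

Do the two bonds to sulfur change together or one after the other? At the transition state, C8-S1 is further along than C3-S1. C8-S1 reaches half of its change at 39% of the stretch of the path in which the bonds change, and C3-S1 reaches half of its change at 57% of that stretch. The blind forecast that C3-S1 would change before C8-S1 along the path has the numbers leaning against it: they put C8-S1 ahead, though not by enough on every measure for a firm call.

And the overall shape of the path? The forecast that the path would run in one stage holds: along the path the bonds change in one stage.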